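In the step `C[CH2:6][C:5][N:9](C)C>>C/[CH:6]=[CH:5]/[N:9](C)C`, C5 has two neighbours as drawn: N9, which bears two methyl groups, and C6, which bears a methyl group and two hydrogens, one of them H6. On the product side the former H6 is bonded to C5, and C6 and C5 are joined by a double bond. H6-C5 forms and H6-C6 breaks, and C6-C5 rises to a double bond in the same step.

As drawn, from left to right, this step is a 1,2-shift of hydrogen in a singlet carbene.

How high is the saddle point of this step? One saddle point can carry several numbers, all correct, and each of them may be called its barrier. From which zero is a given number counted, and at which level of theory?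

Barriers are counted from the reactant at its lowest located minimum; unless something else is named they are given in electronic energy, in the gas phase, at ωB97M-V/def2-TZVP//B3LYP-D3(BJ)/def2-SVP. For this saddle point the calculation finds a barrier of 30.5 kcal/mol in electronic energy above the reactant at its lowest located minimum at ωB97M-V/def2-TZVP//B3LYP-D3(BJ)/def2-SVP in the gas phase.

Take the zero next. One molecule enters the step, so no separated partners offer a starting point here. Beside that first count, the saddle point also has a barrier of 30.5 kcal/mol in electronic energy above the minimum at the reactant end of the path at ωB97M-V/def2-TZVP//B3LYP-D3(BJ)/def2-SVP in the gas phase.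

What do other levels of theory make of the same structures? With the saddle point and the minima on both sides kept as optimised at B3LYP-D3(BJ)/def2-SVP, the barrier in electronic energy above the reactant at its lowest located minimum in the gas phase comes to 28.2 kcal/mol at B3LYP-D3(BJ)/def2-SVP, 30.9 kcal/mol at B3LYP-D3(BJ)/6-31G(d), 29.9 kcal/mol at M06-2X/def2-TZVP and 30.5 kcal/mol at ωB97M-V/def2-TZVP. Each of these numbers can also be set against the level that produced the geometries. In electronic energy in the gas phase, the change from B3LYP-D3(BJ)/def2-SVP to B3LYP-D3(BJ)/6-31G(d)//B3LYP-D3(BJ)/def2-SVP raises the barrier, counted from the reactant at its lowest located minimum, by 2.7 kcal/mol. Likewise, in electronic energy in the gas phase, the change from B3LYP-D3(BJ)/def2-SVP to M06-2X/def2-TZVP//B3LYP-D3(BJ)/def2-SVP raises the barrier, counted from the reactant at its lowest located minimum, by 1.7 kcal/mol.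

Where does the step lead? The step has a reaction energy of -31.3 kcal/mol in electronic energy between the minima at the two ends of the path at ωB97M-V/def2-TZVP//B3LYP-D3(BJ)/def2-SVP in the gas phase. The same step shows a reaction energy of -35.1 kcal/mol in electronic energy between the minima at the two ends of the path at B3LYP-D3(BJ)/def2-SVP in the gas phase.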